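`Br[C:2](COC/[CH:6]=[CH:3]/[CH:4]=[CH2:7])=[CH2:9]`

Notes on this step, starting from the drawing. C2 carries the bromine and one methylene of the tether, C9 is a bare terminal methylene, C6 carries the other tether methylene, and C7 is the terminal methylene at the far end of the chain through C3 and C4. The tether itself runs methylene, ether oxygen, methylene. Reaction written out: `Br[C:2](COC/[CH:6]=[CH:3]/[CH:4]=[CH2:7])=[CH2:9]>>Br[C@:2]12COC[C@H:6]1[CH:3]=[CH:4][CH2:7][CH2:9]2`. As drawn, from left to right, this step is an intramolecular Diels-Alder reaction. C7-C9 forms and C6-C2 forms. C4-C3 rises to a double bond, while C7-C4, C3-C6 and C9-C2 each drop to a single bond. The product holds a six-membered carbon ring fused to a five-membered ring with the ether oxygen in it. The ring fusion at the saddle point is cis.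

From the structures alone, the forecaster judged the alkene C2-C9 to be essentially unactivated. The forecaster expected the bromine to do little for the barrier, and it thought the alkyl group on the diene would give no help either. The forecaster reasoned that the tether should preorganise the two ends, but that it would have to fold tightly. It expected the barrier of an unactivated but tethered system. The forecaster reasoned that turning two pi bonds into two sigma bonds should release energy. It expected the new fused rings and the bromine-bearing quaternary carbon to temper that gain somewhat.

Energies now: unless something else is named, barriers are counted from the reactant at its lowest located minimum and given in electronic energy, in the gas phase, at ωB97M-V/def2-TZVP//B3LYP-D3(BJ)/def2-SVP. In the calculation, the climb to the saddle point comes out as a barrier that comes to 25.0 kcal/mol above the reactant at its lowest located minimum, in electronic energy at ωB97M-V/def2-TZVP//B3LYP-D3(BJ)/def2-SVP in the gas phase. The blind forecast of 27.0 kcal/mol for the barrier in electronic energy above the reactant at its lowest located minimum at ωB97M-V/def2-TZVP//B3LYP-D3(BJ)/def2-SVP in the gas phase lies 2.0 kcal/mol over the calculated value and counts as a hit.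

The path also has a starting point of its own. Counting from that one gives a barrier that comes to 21.4 kcal/mol above the minimum at the reactant end of the path, in electronic energy at ωB97M-V/def2-TZVP//B3LYP-D3(BJ)/def2-SVP in the gas phase.

Same geometries, other levels: with the saddle point and the minima on both sides kept as optimised at B3LYP-D3(BJ)/def2-SVP, the barrier in electronic energy above the reactant at its lowest located minimum in the gas phase comes to 20.5 kcal/mol at B3LYP-D3(BJ)/def2-SVP, 19.3 kcal/mol at B3LYP-D3(BJ)/6-31G(d), 24.7 kcal/mol at ωB97X-D/def2-SVP and 25.0 kcal/mol at ωB97M-V/def2-TZVP. Taking the geometry's own level as reference, from B3LYP-D3(BJ)/def2-SVP to B3LYP-D3(BJ)/6-31G(d)//B3LYP-D3(BJ)/def2-SVP the barrier, counted from the reactant at its lowest located minimum, falls by 1.2 kcal/mol; both barriers are in electronic energy in the gas phase. From B3LYP-D3(BJ)/def2-SVP to ωB97X-D/def2-SVP//B3LYP-D3(BJ)/def2-SVP the barrier, counted from the reactant at its lowest located minimum, rises by 4.2 kcal/mol; both barriers are in electronic energy in the gas phase.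

Solvent comes last, acetonitrile first: the barrier, counted from the reactant at its lowest located minimum, moves by 0.4 kcal/mol on the way from the gas phase into a conductor-like polarizable continuum model of acetonitrile, at B3LYP-D3(BJ)/def2-SVP, in electronic energy: the two values count as about the same. The barrier, counted from the reactant at its lowest located minimum, moves by 0.2 kcal/mol on the way from the gas phase into the SMD (solvation model based on density) continuum model of acetonitrile, at B3LYP-D3(BJ)/def2-SVP, in electronic energy: the two values count as about the same. Toluene next: the barrier, counted from the reactant at its lowest located minimum, moves by 0.2 kcal/mol on the way from the gas phase into a conductor-like polarizable continuum model of toluene, at B3LYP-D3(BJ)/def2-SVP, in electronic energy: the two values count as about the same. The barrier, counted from the reactant at its lowest located minimum, moves by 0.0 kcal/mol on the way from the gas phase into the SMD (solvation model based on density) continuum model of toluene, at B3LYP-D3(BJ)/def2-SVP, in electronic energy: the two values count as about the same.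

Now the product end. The path has a reaction energy of -41.9 kcal/mol between the minima at the two ends of the path, in electronic energy at B3LYP-D3(BJ)/def2-SVP in the gas phase. The path also has a reaction energy of -45.3 kcal/mol between the minima at the two ends of the path, in electronic energy at ωB97M-V/def2-TZVP//B3LYP-D3(BJ)/def2-SVP in the gas phase. The step has a reaction energy of -41.8 kcal/mol between the reactant and the product, each at its lowest located minimum, in electronic energy at ωB97M-V/def2-TZVP//B3LYP-D3(BJ)/def2-SVP in the gas phase. The blind forecast of -37.0 kcal/mol for the reaction energy in electronic energy between the reactant and the product, each at its lowest located minimum at ωB97M-V/def2-TZVP//B3LYP-D3(BJ)/def2-SVP in the gas phase lies 4.8 kcal/mol over the calculated value.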